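A: If I take this step to another level of theory, how far does the barrier differ?

B: The bonds to make and break stand in the drawn reaction, `N[C:3](=O)[O:8]O.C[CH:9]=[CH2:2]>>C[C@@H:9]([C:3](N)=O)[CH2:2][O:8]O`. C9-C3 and C2-O8 form, C3-O8 breaks, and C9-C2 drops to a single bond. Read the labels slowly. On the left, C3 carries the amino group and the carbonyl oxygen and is bonded to O8, and O8 in turn carries a hydroxy group. C9 bears the methyl group, and C2 is the methylene end of the double bond. On the right, C3 is bonded to C9 and O8 is bonded to C2, and the hydroxy group is still on O8. At the saddle point the reacting atoms C9, C3, O8 and C2 form a ring of four atoms.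

That saddle point and the minima on both sides were optimised at B3LYP-D3(BJ)/def2-SVP. Every other level is a single point on those geometries. So your question has three parts. What does B3LYP/def2-SVP do to the barrier? What does M06-2X/def2-TZVP do? And ωB97M-V/def2-TZVP?

One convention holds for what comes: barriers are counted from the separated molecules; unless something else is named they are given in electronic energy, in the gas phase, at B3LYP-D3(BJ)/def2-SVP.

Begin with the level that shares its basis set with the geometry's own. Here, going from B3LYP-D3(BJ)/def2-SVP to B3LYP/def2-SVP//B3LYP-D3(BJ)/def2-SVP, in electronic energy in the gas phase, raises the barrier, counted from the separated molecules, by 5.8 kcal/mol. The remaining two levels share one basis set, and we take them one functional after the other. For the next of them, going from B3LYP-D3(BJ)/def2-SVP to M06-2X/def2-TZVP//B3LYP-D3(BJ)/def2-SVP, in electronic energy in the gas phase, raises the barrier, counted from the separated molecules, by 8.5 kcal/mol. For the other, going from B3LYP-D3(BJ)/def2-SVP to ωB97M-V/def2-TZVP//B3LYP-D3(BJ)/def2-SVP, in electronic energy in the gas phase, raises the barrier, counted from the separated molecules, by 6.3 kcal/mol.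

Those are the differences. Now for the barriers themselves, in the same order of levels. The starting point of all three shifts is a 52.4 kcal/mol barrier in electronic energy above the separated molecules at B3LYP-D3(BJ)/def2-SVP in the gas phase. Next stands a 58.3 kcal/mol barrier in electronic energy above the separated molecules at B3LYP/def2-SVP//B3LYP-D3(BJ)/def2-SVP in the gas phase. The third entry in our order is a 60.9 kcal/mol barrier in electronic energy above the separated molecules at M06-2X/def2-TZVP//B3LYP-D3(BJ)/def2-SVP in the gas phase. And the remaining single point yields a 58.8 kcal/mol barrier in electronic energy above the separated molecules at ωB97M-V/def2-TZVP//B3LYP-D3(BJ)/def2-SVP in the gas phase.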